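`[H]/N=[C:8](\N)[O:4]O.C=[CH:3]C`

Groups at the reacting atoms, as drawn: C8 has three neighbours, a doubly bonded imine nitrogen carrying one hydrogen, a singly bonded amino nitrogen, and O4. O4 is the inner oxygen of a hydroperoxy group, whose outer oxygen ends in a hydrogen. C3 is the central carbon of propene: it carries a methyl group, a double bond to a methylene end, and H3.

The step as drawn: `[H]/N=[C:8](\N)[O:4]O.C=[CH:3]C>>[H]/N=[C:8](\N)[C:3](=C)C.O[OH:4]`.

A carbon-carbon bond forms, a hydrogen-oxygen bond forms, a carbon-hydrogen bond breaks and a carbon-oxygen bond breaks: this step and the other members of its class, steps that start from two molecules, taken from a public data set and computed anew, share this pattern of bonds. The class takes in which changing bonds share an atom and leaves out all else in a structure; in size the members go up to 10 non-hydrogen atoms.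

Two molecules go in, and each hands over one group. C3-H3 breaks in propene, C8-O4 breaks in the other molecule, and the fragments change partners. C3-C8 forms between the two carbons, each of which is doubly bonded as drawn, C3 to its methylene end and C8 to the imine nitrogen. H3-O4 forms on the oxygen. At the saddle point the reacting atoms C3, C8, O4 and H3 form a ring of four atoms, in that sequence round the ring. One product has a new carbon frame: C8 now bears C3 where O4 stood, and C3 bears C8 where H3 stood. The other product is hydrogen peroxide, with the former H3 now on O4.

B3LYP-D3(BJ)/def2-SVP for energies, geometries and harmonic frequencies alike, ideal gases at 298.15 K and 1 atm each; in this class two molecules meet at the saddle point, and barriers count from the separated molecules. Zero-point energy, thermal enthalpy and entropy all change on the way up; the first two changes, and minus the temperature times the third, make the electronic barrier a free energy of activation. In free energy the barrier of this step reads 84.9 kcal/mol, in electronic energy 76.1 kcal/mol: they differ by the correction, +8.8 kcal/mol. Two molecules become one unit at the saddle point, so free motion turns into vibration: the entropy term alone comes to +12.0 kcal/mol. +8.2 kcal/mol is the median correction over 71 of the class's steps, and +6.4 kcal/mol to +9.4 kcal/mol holds four in five of them; the step told here lies inside that range. Adding 8.2 kcal/mol to the electronic barrier of each of these steps gave the one in free energy to within 1.8 kcal/mol in at least four cases in five: the margin to keep. Checked on this step itself: 84.3 kcal/mol from the rule, 84.9 kcal/mol from the calculation, a distance of 0.6 kcal/mol, inside the margin. B3LYP-D3(BJ)/def2-SVP puts this step's electronic barrier too low: on the same geometries ωB97M-V/def2-TZVP gives 84.3 kcal/mol.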